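A: Look at the groups on the reacting atoms in `C/[N:2]=[C:9](\C1CCC1)[O:4][c:1]1ccccc1>>C[N:2]([C:9](C1CCC1)=[O:4])[c:1]1ccccc1`. On the left, N2 carries a methyl group and a double bond to C9. C9 carries a cyclobutyl ring and O4, and O4 carries the phenyl ring through C1.

B: And on the right?

A: The phenyl ring stands on N2, beside the methyl group, and O4 has C9 as its one neighbour.

B: Do the methyl group and the cyclobutyl ring move?

A: They stay where they are, the methyl group on N2 and the cyclobutyl ring on C9. C1-N2 forms and C1-O4 breaks. O4-C9 rises to a double bond, and C9-N2 drops to a single bond. The step drawn here, read from left to right, is a Chapman rearrangement.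

B: Where was the geometry found?

A: The saddle point and the minima on both sides were optimised at B3LYP-D3(BJ)/def2-SVP in the gas phase. Every other level is a single point on those structures.

B: Then three things are open. How high is the barrier? What does each of the other levels give for it? And what is the reaction energy at each level?

A: Take the barrier. Energies are given in electronic energy at B3LYP-D3(BJ)/def2-SVP in the gas phase, unless something else is named, and a barrier is counted from the reactant at its lowest located minimum. For C1 to pass from O4 to N2, the calculation gives a 40.3 kcal/mol barrier in electronic energy above the reactant at its lowest located minimum at B3LYP-D3(BJ)/def2-SVP in the gas phase.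

B: Same functional, another basis set: what comes out?

A: That single point carries a 40.6 kcal/mol barrier in electronic energy above the reactant at its lowest located minimum at B3LYP-D3(BJ)/6-31G(d)//B3LYP-D3(BJ)/def2-SVP in the gas phase.

B: Now another functional on the basis set of the optimisation?

A: The step then faces a 40.9 kcal/mol barrier in electronic energy above the reactant at its lowest located minimum at ωB97X-D/def2-SVP//B3LYP-D3(BJ)/def2-SVP in the gas phase.

B: And that functional on the other basis set?

A: There the step faces a 40.6 kcal/mol barrier in electronic energy above the reactant at its lowest located minimum at ωB97X-D/def2-TZVP//B3LYP-D3(BJ)/def2-SVP in the gas phase.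

B: What remains?

A: One more functional, and with it comes a 40.5 kcal/mol barrier in electronic energy above the reactant at its lowest located minimum at ωB97M-V/def2-TZVP//B3LYP-D3(BJ)/def2-SVP in the gas phase.

B: Now the two sides of the step. What separates the relaxed molecules, in the same order of levels?

A: The optimisation level itself has a reaction energy in electronic energy between the separate, relaxed molecules of the two sides at B3LYP-D3(BJ)/def2-SVP in the gas phase that comes to -22.5 kcal/mol. Next stands a reaction energy in electronic energy between the separate, relaxed molecules of the two sides at B3LYP-D3(BJ)/6-31G(d)//B3LYP-D3(BJ)/def2-SVP in the gas phase that comes to -21.2 kcal/mol. The third entry is a reaction energy in electronic energy between the separate, relaxed molecules of the two sides at ωB97X-D/def2-SVP//B3LYP-D3(BJ)/def2-SVP in the gas phase that comes to -24.3 kcal/mol. Then comes a reaction energy in electronic energy between the separate, relaxed molecules of the two sides at ωB97X-D/def2-TZVP//B3LYP-D3(BJ)/def2-SVP in the gas phase that comes to -22.6 kcal/mol. The series closes with a reaction energy in electronic energy between the separate, relaxed molecules of the two sides at ωB97M-V/def2-TZVP//B3LYP-D3(BJ)/def2-SVP in the gas phase that comes to -21.3 kcal/mol.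

B: Back to the saddle point. How far does each single point stand from the barrier of the optimisation level?

A: Begin with the other basis set. Set against B3LYP-D3(BJ)/def2-SVP, B3LYP-D3(BJ)/6-31G(d)//B3LYP-D3(BJ)/def2-SVP moves the barrier, counted from the reactant at its lowest located minimum, by 0.3 kcal/mol, which counts as about the same, both in electronic energy in the gas phase.

B: And the next functional, on both its basis sets?

A: Take them one at a time. Set against B3LYP-D3(BJ)/def2-SVP, ωB97X-D/def2-SVP//B3LYP-D3(BJ)/def2-SVP moves the barrier, counted from the reactant at its lowest located minimum, by 0.6 kcal/mol, which counts as about the same, both in electronic energy in the gas phase. For the second basis set, set against B3LYP-D3(BJ)/def2-SVP, ωB97X-D/def2-TZVP//B3LYP-D3(BJ)/def2-SVP moves the barrier, counted from the reactant at its lowest located minimum, by 0.3 kcal/mol, which counts as about the same, both in electronic energy in the gas phase.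

B: That leaves the last functional.

A: Here too the step has its figure: set against B3LYP-D3(BJ)/def2-SVP, ωB97M-V/def2-TZVP//B3LYP-D3(BJ)/def2-SVP moves the barrier, counted from the reactant at its lowest located minimum, by 0.2 kcal/mol, which counts as about the same, both in electronic energy in the gas phase.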